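The first look at `Fc1ccc([N:4]=[N+:2]=[N-:9])cc1.C=CC(=O)[CH:5]=[CH2:7]>>C=CC(=O)[C@H:5]1[N:4](c2ccc(F)cc2)[N:2]=[N:9][CH2:7]1` falls on what must join: the three-nitrogen chain of the azide and one carbon-carbon double bond of the ketone. As drawn, from left to right, this step is a 1,3-dipolar cycloaddition of an azide to an alkene. Partner A is `[N-:9]=[N+:2]=[N:4]c1ccc(F)cc1`, which bears N2, N4 and N9, and partner B is `C=CC(=O)[CH:5]=[CH2:7]`, which bears C5 and C7. N4 bears the fluorophenyl ring, C5 bears the carbonyl group, and C7 is the methylene end of the reacting vinyl arm, while the second vinyl arm stays as drawn. Two bonds form, N4-C5 and N9-C7. The product contains a five-membered ring of three nitrogens and two carbons.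

The forecaster reasoned that the carbonyl group would pull density from C5 and leave C7 as the site a nucleophile would attack. The forecaster mistakenly took the terminal nitrogen N9 to carry the bulk of the negative charge and to be the nucleophilic end, which in an azide is the substituted nitrogen, here N4. On that mistaken view, N4 should be the less nucleophilic end because it bears the aryl group. N9 reaching toward C7 was thought to be the dominant interaction, so N9-C7 should be noticeably shorter than N4-C5 at the transition state. The forecaster reasoned that the conjugation with the carbonyl group would be partly broken as C5 pyramidalized, and that this would show in the barrier. The forecaster concluded that the transition state would be central, between early and late, because the ring would still be open.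

The calculation takes up these questions one at a time. The optimised saddle point has a single imaginary frequency of 370i cm-1, and along the path the bonds change in one stage. Within that mode, N9-C7 makes up 68% of the stretching of the two forming bonds in the imaginary mode, and N4-C5 makes up 32% of the stretching of the two forming bonds in the imaginary mode. At the methylene end, the path shows N9-C7 measuring 1.48 Å at the product end of the path and N9-C7 measuring 2.01 Å at the transition state. The forecast of 2.10 Å for N9-C7 turned out 0.09 Å too long, which counts as a hit. The bond from the aryl-bearing nitrogen to the carbon with the carbonyl group appears at the same two points of the path, with N4-C5 measuring 1.46 Å at the product end of the path and N4-C5 measuring 2.19 Å at the transition state. The forecast of 2.35 Å for N4-C5 turned out 0.16 Å too long.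

Lengths alone leave open how much bonding exists at the saddle point, and the next measure is electronic: bond orders are Wiberg bond orders in the IAO basis and charges are IAO charges, at B3LYP-D3(BJ)/def2-SVP. The two new links carry an N9-C7 bond order of 0.45 at the transition state and an N4-C5 bond order of 0.29. Along the azide chain the computed structure has an N4-N2 bond order of 1.41 and an N9-N2 bond order of 2.05. The reacting double bond shows a C5-C7 bond order of 1.46. N9-C7 has covered 44% of the way to its product bond order, and N4-C5 has covered 31% of the way to its product bond order. The two forming bonds have made 37% of their change in bond order on average. As for the position of the saddle point on the path, the blind forecast that the transition state would be central does not hold: this is an early transition state.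

What does it cost to reach this geometry? Here the level is ωB97M-V/def2-TZVP//B3LYP-D3(BJ)/def2-SVP in the gas phase, energies are told in electronic energy and a barrier is measured from the separated molecules, save where something else is named. Deforming the reactants comes first in this account: the electronic distortion energy of partner B at B3LYP-D3(BJ)/def2-SVP in the gas phase, 7.5 kcal/mol, is smaller than that of partner A, 22.9 kcal/mol. Against that cost stands an electronic interaction energy of -20.6 kcal/mol between the two distorted partners at the transition state at B3LYP-D3(BJ)/def2-SVP in the gas phase. The frontier orbitals of the two reactants come next. Partner A has the HOMO of partner A at -6.4 eV at B3LYP-D3(BJ)/def2-SVP and the LUMO of partner A at -1.2 eV at B3LYP-D3(BJ)/def2-SVP. Partner B has the HOMO of partner B at -7.0 eV at B3LYP-D3(BJ)/def2-SVP and the LUMO of partner B at -2.2 eV at B3LYP-D3(BJ)/def2-SVP. Between the two pairings, the gap from the HOMO of partner B to the LUMO of partner A at B3LYP-D3(BJ)/def2-SVP, 5.8 eV, is larger than the gap from the HOMO of partner A to the LUMO of partner B at B3LYP-D3(BJ)/def2-SVP, 4.2 eV. Across the whole step the calculation gives a -30.2 kcal/mol reaction energy at ωB97M-V/def2-TZVP//B3LYP-D3(BJ)/def2-SVP in the gas phase, in electronic energy, between the separate, relaxed molecules of the two sides. For the climb to the saddle point, the geometry level alone gives a 9.9 kcal/mol barrier at B3LYP-D3(BJ)/def2-SVP in the gas phase, in electronic energy, above the separated molecules. The final figure for the climb is a 16.1 kcal/mol barrier at ωB97M-V/def2-TZVP//B3LYP-D3(BJ)/def2-SVP in the gas phase, in electronic energy, above the separated molecules. The blind forecast of 17.5 kcal/mol for the barrier in electronic energy above the separated molecules at ωB97M-V/def2-TZVP//B3LYP-D3(BJ)/def2-SVP in the gas phase turned out 1.4 kcal/mol too high, which counts as a hit.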